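`[CoH:4]<-1(<-[P:6](c2ccccc2)(c2ccccc2)c2ccccc2)(<-[C-]#[O+])(<-[CH:1](Cn2ncc3n(c(nc3C)C(C)(C)C)c2=O)=[CH2:5]1)<-[C-:2]#[O+]`

The organic partner is a terminal alkene, C1-C5, held side-on by cobalt Co4; C1 carries a methylene linked to a ring nitrogen of an imidazotriazinone bearing methyl and tert-butyl groups. Here is the step, from alkene hydride complex to alkyl complex: `[CoH:4]<-1(<-[P:6](c2ccccc2)(c2ccccc2)c2ccccc2)(<-[C-]#[O+])(<-[CH:1](Cn2ncc3n(c(nc3C)C(C)(C)C)c2=O)=[CH2:5]1)<-[C-:2]#[O+]>>[Co:4](<-[C-:2]#[O+])(<-[P:6](c1ccccc1)(c1ccccc1)c1ccccc1)([C@H:1]([CH3:5])Cn1ncc2n(c1=O)c(nc2C)C(C)(C)C)<-[C-]#[O+]`. What happens here is an insertion of an alkene into a cobalt-hydrogen bond that gives the branched alkyl. Now a look at the metal. At the start Co4 bears triphenylphosphine and two carbon monoxide ligands. H4 also sits on Co4 as a hydride, and it is the atom that moves. On Co4, P6 starts beside H4, and at the end it still stands beside H4. The imidazotriazinone carries no bond to Co4 at either end. C5-H4 forms while Co4-H4 and Co4-C5 turn into an agostic contact. Though it is not drawn, at the end H4 and C5 are still held by Co4, an agostic contact.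

The drawing leaves some things open. Which spin state do I take? All three points were treated as singlets. Were other arrangements on the metal tried? Forms with the ligands rearranged were not computed. Did anything else on the substrate get a turn? No other reactive group of the molecule was tried. How does the alkene sit against the metal-hydride bond? The alkene starts turned across the bond from Co4 to H4 and has not fully lined up at the transition state.

Behind both geometries and energies stands a neural network potential, OrbMol v2; OrbMol v2 aims to copy ωB97M-V/def2-TZVPD, and a small network trained at that level on like steps corrected both geometries and energies. Now the shape at the three points. How far has H4 got on its way to C5? C5-H4 is 1.66 Å at the saddle and 1.17 Å in the second minimum. What happens to its old bond? Co4-H4 is 1.47 Å in the first minimum, 1.49 Å in the transition structure and 1.74 Å in the second minimum. And the carbon that lets go of the metal? At the transition state Co4-C5 comes to 2.09 Å; it is 2.06 Å in the first minimum and 2.20 Å in the second minimum. What does the metal keep of C1? Co4-C1 is 2.04 Å in the transition state and 1.95 Å in the second minimum. What about the alkene's own bond? In the first minimum C1-C5 is 1.39 Å, at the saddle point 1.41 Å, in the second minimum 1.50 Å. What angle does H4 make between Co4 and C5? At the transition state the angle Co4-H4-C5 comes to 83°. And the ligands that stay on? Co4-C2 stands at 1.78 Å in the transition structure, against 1.81 Å in the first minimum and 1.75 Å in the second minimum. Co4-P6 runs from 2.18 Å through 2.22 Å at the saddle to 2.23 Å.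

Last, the energies. Numbers mean gas-phase electronic energy, counted from the starting form. The step needs a climb of 10.0 kcal/mol to the saddle point. One starting conformer underlies the barrier. End minus start comes to -0.7 kcal/mol, and the two count as level. Zero-point energy is left out of the electronic energies, while a hydrogen moves in this step. The calculation did not choose which carbon ends on cobalt; the drawing set it.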